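Look at the reaction in front of you: `COC(OC)[C:8]1=[CH:1][CH2:5][S:4](=O)(=O)[C:9]1(C)C>>COC(OC)[C:8]([CH:1]=[CH2:5])=[C:9](C)C.O=[S:4]=O`. The reactant is a five-membered ring. S4 carries two oxygens and sits between C5, a methylene carbon, and C9, which bears two methyl groups. Next to C9 stands C8, and C8 holds a carbon with two methoxy groups on it. C8 is double-bonded to C1, and C1 joins C5. What must happen? C5-S4 breaks, C9-S4 breaks, and sulfur dioxide leaves the ring. C5-C1 rises to a double bond, C8-C9 rises to a double bond, and C1-C8 drops to a single bond. The step drawn here, read from left to right, is a cheletropic loss of sulfur dioxide from a 3-sulfolene to a diene.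

How high is the barrier to this step, and what becomes of that number when you change the kind of energy or the point you count from? You need a convention before any number: here the level is ωB97M-V/def2-TZVP//B3LYP-D3(BJ)/def2-SVP in the gas phase, energies are told in electronic energy and a barrier is measured from the reactant at its lowest located minimum, save where something else is named. Your opening number is a barrier of 38.2 kcal/mol at ωB97M-V/def2-TZVP//B3LYP-D3(BJ)/def2-SVP in the gas phase, in electronic energy, above the reactant at its lowest located minimum.

Now walk through the kinds of energy, one at a time. What does zero-point energy do? You get a barrier of 36.1 kcal/mol at ωB97M-V/def2-TZVP//B3LYP-D3(BJ)/def2-SVP in the gas phase, in electronic energy with zero-point energy, above the reactant at its lowest located minimum. Take the next kind and the step shows a barrier of 36.6 kcal/mol at ωB97M-V/def2-TZVP//B3LYP-D3(BJ)/def2-SVP in the gas phase, in enthalpy, above the reactant at its lowest located minimum. Next comes a barrier of 35.1 kcal/mol at ωB97M-V/def2-TZVP//B3LYP-D3(BJ)/def2-SVP in the gas phase, in free energy (harmonic, 1 atm), above the reactant at its lowest located minimum.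

What about the soft vibrations? The treatment of low modes after Grimme gives each vibration an entropy between that of a harmonic oscillator and that of a free rotor, closer to the rotor the softer the vibration, while zero-point energy and enthalpy stay harmonic. With that treatment you have a barrier of 35.3 kcal/mol at ωB97M-V/def2-TZVP//B3LYP-D3(BJ)/def2-SVP in the gas phase, in free energy (low modes after Grimme, 1 atm), above the reactant at its lowest located minimum.

Now change the standard state. The harmonic treatment gives a barrier of 35.1 kcal/mol at ωB97M-V/def2-TZVP//B3LYP-D3(BJ)/def2-SVP in the gas phase, in free energy (harmonic, 1 M), above the reactant at its lowest located minimum. The treatment after Grimme gives a barrier of 35.3 kcal/mol at ωB97M-V/def2-TZVP//B3LYP-D3(BJ)/def2-SVP in the gas phase, in free energy (low modes after Grimme, 1 M), above the reactant at its lowest located minimum.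

From where is the count made? The path has an end point of its own on the reactant side. Counted from there, the saddle point carries a barrier of 38.2 kcal/mol at ωB97M-V/def2-TZVP//B3LYP-D3(BJ)/def2-SVP in the gas phase, in electronic energy, above the minimum at the reactant end of the path.

Where does the step lead? The step has a 16.9 kcal/mol reaction energy at ωB97M-V/def2-TZVP//B3LYP-D3(BJ)/def2-SVP in the gas phase, in electronic energy, between the minima at the two ends of the path. The step also has a 4.9 kcal/mol reaction energy at B3LYP-D3(BJ)/def2-SVP in the gas phase, in electronic energy, between the minima at the two ends of the path.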